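`O=C(C(F)(F)F)[CH2:9][c:5]1[n:6][o:8][c:3](=O)[o:7]1`

Which bonds have to be made and broken between C9, C5, N6, O8, C3 and O7 in this reaction: `O=C(C(F)(F)F)[CH2:9][c:5]1[n:6][o:8][c:3](=O)[o:7]1>>O=C(C(F)(F)F)[CH2:9][N:6]=[C:5]=[O:7].O=[C:3]=[O:8]`?

The step drawn here, read from left to right, is a loss of carbon dioxide from a dioxazolone to an isocyanate (the Lossen type).

What is the reactant? The reactant, `O=C([CH2:9][c:5]1[n:6][o:8][c:3](=O)[o:7]1)C(F)(F)F`, is a neutral molecule built on one ring of five atoms: C5, N6, O8, C3 and O7. Going round the ring, C5 carries a double bond to N6, N6 is bonded to O8, O8 to C3, C3 to O7, and O7 to C5. C3 also bears a carbonyl oxygen outside the ring, and no bond to that oxygen is made or broken.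

What hangs on the ring? C5 bears the one side chain. The atom joined to C5 is C9, a methylene carbon with two hydrogens, and C9 is joined in turn to a ketone carbon that bears a trifluoromethyl group.

Which bonds are lost? Three. C9-C5 breaks, and the side chain comes off the ring carbon that held it. N6-O8 breaks and C3-O7 breaks, so the ring opens at two places and falls into two fragments: C3 with O8 and its carbonyl oxygen, and C5 with N6 and O7.

Which bond is new? One. C9-N6 forms, so the side chain that stood on C5 stands on N6 in the product. The ketone carbon and its trifluoromethyl group stay as drawn, and N6 and C5 remain joined.

What do the two fragments become? C5-O7 rises to a double bond, and N6 now bears C9 on one side and C5 on the other in the isocyanate `[O:7]=[C:5]=[N:6][CH2:9]C(=O)C(F)(F)F`, where C5 stands between N6 and O7. O8-C3 rises to a double bond, and C3 with its two oxygens is carbon dioxide, `O=C=O`.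

Counted from the reactant at its lowest located minimum; in this class one molecule passes through the saddle point; all at B3LYP-D3(BJ)/def2-SVP, geometries and harmonic frequencies too, as an ideal gas at 298.15 K and 1 atm. From electronic to Gibbs free energy a barrier adds three changes: zero-point energy, thermal enthalpy, and entropy times minus the temperature. A correction of -3.9 kcal/mol leads from 38.7 kcal/mol in electronic energy to 34.8 kcal/mol in free energy. One molecule keeps its translation and nearly all its rotation: the entropy term alone comes to -1.6 kcal/mol. Over 233 counted reactions of the class: a median of -4.2 kcal/mol, -4.8 kcal/mol to -3.7 kcal/mol for four in five; here it lies inside that range. What to try on a further reaction of the class: take off 4.2 kcal/mol, allow a margin of 0.6 kcal/mol; at least four cases in five stayed inside that. What the median correction gives here, 34.5 kcal/mol, misses the computed 34.8 kcal/mol by 0.3 kcal/mol: inside the margin.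

How often such an estimate holds was counted on some computed cases of the class; for further cases it may hold less often.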